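`CC[C:7]1=[CH:5][C:1](=O)[C@H:9]1F`

Four carbons make up the ring of the reactant, and each bears something different: C1 a carbonyl oxygen, C5 a hydrogen, C7 an ethyl group, and C9 a fluorine and a hydrogen. The step as drawn is `CC[C:7]1=[CH:5][C:1](=O)[C@H:9]1F>>CC/[C:7]([CH:5]=[C:1]=O)=[CH:9]\F`. As drawn, from left to right, this step is an electrocyclic ring opening of a cyclobutenone to a vinylketene. In the reactant, C1 is bonded to C5 and C9, C7 is bonded to C5 and C9, and the one ring double bond is C5-C7. C9 is the one stereocentre of the molecule, drawn with a defined configuration. The fluorine therefore stands on a ring carbon bonded directly to the carbonyl carbon, and the ethyl group stands on the alkene carbon that has no bond to C1. One ring bond breaks: C1-C9, between the carbonyl carbon and the fluorine-bearing carbon. The other three ring bonds remain and change order: C1-C5 rises to a double bond, C7-C9 rises to a double bond, and C5-C7 drops to a single bond. The four-membered ring is gone, and the four carbons now form an open chain running C1, C5, C7, C9. C1 now bears two double bonds, one to oxygen and one to C5, and these make up the ketene unit. C9 is now an alkene carbon and no longer a stereocentre, and the double bond as drawn has its fluorine cis to the ethyl group on C7. Gas phase, electronic energies, barriers from the reactant at its lowest located minimum; the geometries come from B3LYP-D3(BJ)/def2-SVP. Between B3LYP-D3(BJ)/def2-SVP and B3LYP-D3(BJ)/def2-TZVP this step's barrier moves by -0.7 kcal/mol: from 22.5 kcal/mol to 21.8 kcal/mol. The 578 steps of its class computed alike show -1.3 kcal/mol in the median for that change, eight of ten between -2.1 kcal/mol and -0.7 kcal/mol: this step lies at the upper edge of that span. Add the class's median to a barrier at B3LYP-D3(BJ)/def2-SVP: in eight of ten or more of these steps the sum lay within 0.8 kcal/mol of the barrier at B3LYP-D3(BJ)/def2-TZVP; on a next step of the class allow for as much. For this step the sum is 21.2 kcal/mol and the barrier at B3LYP-D3(BJ)/def2-TZVP 21.8 kcal/mol: 0.6 kcal/mol apart, within the allowance.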